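Two bonds are at stake in `O=C(C(F)(F)F)[C:1]([S:4][CH2:7][CH:3]=[CH2:8])=[CH2:9]>>O=C(C(F)(F)F)[C:1](=[S:4])[CH2:9][CH2:8][CH:3]=[CH2:7]`: C9-C8 forms and S4-C7 breaks. Reading the two sides against each other shows the rest of the work. C1-S4 rises to a double bond, and C9-C1 drops to a single bond. At the other end of the chain, C7-C3 rises to a double bond, and C3-C8 drops to a single bond. The sulfide of the starting material becomes a thioketone. The trifluoromethyl ketone stays on C1 and is drawn alike on both sides.

As drawn, from left to right, this step is a Claisen-type [3,3]-sigmatropic rearrangement of an allyl vinyl or allyl aryl ether, sulfide or amine.

At the saddle point the reacting atoms form a ring of six atoms, arranged as a boat.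

Anyone planning to use this step asks first how high that saddle point stands. A barrier can be quoted in several ways, all correct for one and the same saddle point. So what is the figure in each kind of energy? Does it move when we leave bare electronic energy for enthalpy or free energy? Does the standard state touch it? And where does the path end, relative to its start?

To begin, a convention: unless something else is named, an energy here is an electronic energy at ωB97M-V/def2-TZVP on geometries from B3LYP-D3(BJ)/def2-SVP in the gas phase, and a barrier is counted from the reactant at its lowest located minimum. The starting figure for this step is a barrier of 32.6 kcal/mol in electronic energy above the reactant at its lowest located minimum at ωB97M-V/def2-TZVP//B3LYP-D3(BJ)/def2-SVP in the gas phase.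

Now the corrections, one at a time. Every molecule keeps some vibration even when it is as cold as it can get. With that motion counted in, the step shows a barrier of 32.1 kcal/mol in electronic energy with zero-point energy above the reactant at its lowest located minimum at ωB97M-V/def2-TZVP//B3LYP-D3(BJ)/def2-SVP in the gas phase.

Enthalpy is the next kind along, and the step has a barrier of 31.7 kcal/mol in enthalpy above the reactant at its lowest located minimum at ωB97M-V/def2-TZVP//B3LYP-D3(BJ)/def2-SVP in the gas phase. Seen as a shift, going from electronic energy to enthalpy at B3LYP-D3(BJ)/def2-SVP in the gas phase moves the barrier, counted from the reactant at its lowest located minimum, by 0.9 kcal/mol, which counts as about the same.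

Free energy comes next, with a barrier of 32.7 kcal/mol in free energy (harmonic, 1 atm) above the reactant at its lowest located minimum at ωB97M-V/def2-TZVP//B3LYP-D3(BJ)/def2-SVP in the gas phase. The treatment of the low modes is a further choice, and it gives a barrier of 32.6 kcal/mol in free energy (low modes after Grimme, 1 atm) above the reactant at its lowest located minimum at ωB97M-V/def2-TZVP//B3LYP-D3(BJ)/def2-SVP in the gas phase.

The final choice is the standard state. The harmonic treatment on the new standard state gives a barrier of 32.7 kcal/mol in free energy (harmonic, 1 M) above the reactant at its lowest located minimum at ωB97M-V/def2-TZVP//B3LYP-D3(BJ)/def2-SVP in the gas phase. The low-mode treatment on it gives a barrier of 32.6 kcal/mol in free energy (low modes after Grimme, 1 M) above the reactant at its lowest located minimum at ωB97M-V/def2-TZVP//B3LYP-D3(BJ)/def2-SVP in the gas phase.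

So much for the climb. Now the end of the path. The step shows a 0.6 kcal/mol reaction energy in electronic energy between the minima at the two ends of the path at ωB97M-V/def2-TZVP//B3LYP-D3(BJ)/def2-SVP in the gas phase. The calculation also reports a -1.5 kcal/mol reaction energy in electronic energy between the minima at the two ends of the path at B3LYP-D3(BJ)/def2-SVP in the gas phase.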